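`COC(=O)[C:7]1=[C:5](C2CC2)[C@H:8]2CC[C@@H:9]1[C:1]2=[O:2]`

The bonds at stake are C8-C1 and C9-C1 in the reaction `COC(=O)[C:7]1=[C:5](C2CC2)[C@H:8]2CC[C@@H:9]1[C:1]2=[O:2]>>COC(=O)[C:7]1=[CH:9]CC[CH:8]=[C:5]1C1CC1.[C-:1]#[O+:2]`: both break, and no bond forms between separate atoms. The reactant is a ketone whose carbonyl carbon C1, double-bonded to O2, is joined to two ring carbons, C8 and C9, each of which bears one hydrogen. Besides sharing C1, these two carbons are linked through two methylene carbons on one side and through the alkene carbons C5 and C7 on the other, with C8 attached to C5 and C9 attached to C7. The six atoms C5, C7, C9, C8 and the two methylene carbons make up a six-membered ring, and C1 is a one-atom link across it. C5 bears a cyclopropyl group, attached through one of its ring carbons, and C7 bears a methoxycarbonyl group, attached through the ester carbon. C1 and O2 leave as a separate molecule of carbon monoxide. C5-C7 drops to a single bond, C8-C5 rises to a double bond, C7-C9 rises to a double bond and C1-O2 rises to a triple bond. What is new in the product is a six-membered ring with two carbon-carbon double bonds joined by one single bond, in which C8 and C9 are alkene carbons with one hydrogen each.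

The numbers of 53 reactions of our own computing, each, as drawn, a cheletropic loss of carbon monoxide from a cyclic ketone to a diene, stand together on a card (a summary in numbers, counted over reactions of one class) of this reaction's class; they all start from a norborn-2-en-7-one with hydrogen or a methoxy, methoxycarbonyl, methyl, phenyl or trifluoromethyl group on a double-bond carbon of the ring; they have 14 to 20 non-hydrogen atoms in all. Among the card's reactions the group on the other double-bond carbon changes. The setting: electronic energy, ωB97M-V/def2-TZVP//B3LYP-D3(BJ)/def2-SVP, the gas phase; a barrier is measured from the minimum at the reactant end of the path. The card's median barrier is 37.9 kcal/mol, and eight of ten of its barriers lie between 36.0 kcal/mol and 39.9 kcal/mol. Estimating each member by the median of all the others gives a mean absolute error of 1.2 kcal/mol, and 81% of the members come out within two kcal/mol. For this reaction, left out of the count, the card says 37.9 kcal/mol. Computed for this reaction itself, the barrier is 41.8 kcal/mol. This reaction's barrier falls over the upper end of the span of eight of ten of the card's barriers. The estimate is 3.9 kcal/mol too low; this miss is larger than the card's mean error, 1.2 kcal/mol. For the two breaking bonds the card keeps two counts: one of the shorter and one of the longer in each reaction; at the saddle point, eight of ten of the card's reactions show the shorter breaking bond (C9-C1 here) at 2.03 Å to 2.10 Å; estimate 2.07 Å, calculation 2.09 Å; eight of ten of the card's reactions show the longer breaking bond (C8-C1 here) at 2.11 Å to 2.23 Å; estimate 2.14 Å, calculation 2.18 Å.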